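Where between reactant and product does the top of this step lie, and how high is it?

The step as drawn: `FC(F)(F)c1ccc([C:9]#[N+:4][CH2-:1])cc1.N#CC[N:7]=[CH2:8]>>N#CC[N:7]1[CH2:1][N:4]=[C:9](c2ccc(C(F)(F)F)cc2)[CH2:8]1`. As drawn, from left to right, this step is a 1,3-dipolar cycloaddition of a nitrile ylide to an imine. Partner A is `[CH2-:1][N+:4]#[C:9]c1ccc(C(F)(F)F)cc1`, which bears C1, N4 and C9, and partner B is `[CH2:8]=[N:7]CC#N`, which bears N7 and C8.

Reading the drawing first. C1 is a methylene end with a formal minus charge, and N4 beside it has the formal plus. C9 carries a benzene ring with a trifluoromethyl group para to it. On the other molecule, C8 is the methylene end of the double bond to N7, and N7 carries a methylene that bears the cyano group. Two bonds form, C9-C8 and C1-N7, while C8-N7 drops to a single bond and C9-N4 drops from a triple to a double bond. The product ring holds five atoms: N7, C1, N4, C9 and C8.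

Note for later: by bond order is meant the Wiberg bond order in the IAO basis, by charge the IAO charge, at B3LYP-D3(BJ)/def2-SVP. Two things are open. How far has each new bond come at the saddle point? And which way does charge move between the partners?

Start with geometry. The optimised saddle point has 2.18 Å for C9-C8 and 2.51 Å for C1-N7 at the transition state, with a single imaginary frequency of 283i cm-1. For scale, the finished ring has a C9-C8 distance of 1.52 Å at the product end of the path and a C1-N7 distance of 1.47 Å.

Now the bond orders. The bond order of C1-N7 at the transition state, 0.20, is smaller than that of C9-C8, 0.33. The neighbouring bonds show a C8-N7 bond order of 1.64 at the transition state and a C1-N4 bond order of 1.51. On average the two forming bonds stand at 27% of their change in bond order, and this is an early transition state.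

Next, the charge. The gap from the HOMO of partner B to the LUMO of partner A at B3LYP-D3(BJ)/def2-SVP, 5.7 eV, is larger than the gap from the HOMO of partner A to the LUMO of partner B at B3LYP-D3(BJ)/def2-SVP, 4.8 eV. In the calculation, partner A has given up 0.21 e of charge at the transition state, and partner B has taken up 0.21 e of charge at the transition state.

Last, the energy. Unless something else is named, an energy here is an enthalpy at ωB97M-V/def2-TZVP on geometries from B3LYP-D3(BJ)/def2-SVP in the gas phase and a barrier is counted from the complex of the two partners. The climb comes out as a 9.8 kcal/mol barrier above the complex of the two partners, in enthalpy at ωB97M-V/def2-TZVP//B3LYP-D3(BJ)/def2-SVP in the gas phase. The step ends with a reaction energy that comes to -59.7 kcal/mol between the minima at the two ends of the path, in enthalpy at ωB97M-V/def2-TZVP//B3LYP-D3(BJ)/def2-SVP in the gas phase.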